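The step as drawn: `c1c(c(-c2ccc(cc2)Cn2c(=O)c(C)c(OC[CH:8]=[CH2:2])[c:9]c2CCC)ccc1)-c1nn[nH]n1>>c1cc(-c2ccc(Cn3c(CCC)[c:9]4c(OC[C@@H:8]4[CH2:2])c(c3=O)C)cc2)c(cc1)-c1n[nH]nn1`. C9 is a ring carbon that carries the unpaired electron and no hydrogen. One ring neighbour of C9 bears the propyl group and is bonded to the ring nitrogen, which holds a benzyl substituent ending in a tetrazole. The other ring neighbour of C9 bears the allyloxy oxygen, and next to that carbon sits the ring methyl group. From the oxygen, a methylene group leads to C8, the inner carbon of the double bond, and C2 is its terminal methylene. The step is a closure of a five-membered ring by an aryl radical at an allyl group. C8-C9 is the new bond. C2-C8 falls to a single bond, and in the product C2 carries the unpaired electron.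

Two questions come straight from that drawing. How close do C8 and C9 stand at the transition state? And how much has the double bond stretched there? The computed structure has a C8-C9 length of 2.34 Å at the saddle and a C2-C8 distance of 1.34 Å in the transition structure. For scale, the double bond of the reactant shows C2-C8 of length 1.32 Å at the path's start. The product carries C8-C9 measuring 1.52 Å at the path's product end and a C2-C8 distance of 1.49 Å in the path's last minimum.

What does closing this ring cost, and where does the step finish? A neural network potential named OrbMol v2 supplied both geometries and energies. Throughout, the scale is gas-phase electronic energy, from the minimum at the start of the path. The step has a barrier of 3.5 kcal/mol. Its balance is a reaction energy that comes to -36.8 kcal/mol between the minima at either end. A single starting conformer stands behind the barrier. The potential was fitted to ωB97M-V/def2-TZVPD.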